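What sits on or next to the reacting atoms of `Brc1ccc([C:10]#[N+:5][N-:3][C:4]2=[C:2]([CH3:8])CCC2)cc1>>Brc1ccc(/[CH:10]=[N:5]/[N:3]=[C:4]2/CCC[C:2]2=[CH2:8])cc1`? C10 carries a benzene ring with a bromine para to it. C8 is a methyl carbon bonded to C2, and C2 is joined by a double bond to C4, which carries N3. The carbocycle of the reactant is a five-membered ring.

As drawn, from left to right, this step is a [1,6] shift of hydrogen from a methyl group, cis to the dipole on the far carbon of the vinyl group, to the nitrile carbon of an N-vinyl nitrile imine, giving an azine.

This shift is one of two rival steps of this nitrile imine, and this calculation does not show it to beat the other, ring closure to a 4H-pyrazole.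

What is the reactant as a whole? It is a chain of C10, N5 and N3 attached through N3 to the ring. N5-C10 is drawn as a triple bond, N5 bears a formal positive charge and N3 a formal negative charge. C10 bears no hydrogen here, and H8 is one of the three hydrogens of C8.

What is the product as a whole? It is a neutral molecule with no formal charge on either nitrogen. C10 now bears the former H8 beside the aryl ring, N5-C10 is drawn as a double bond, and C8 is a methylene end on the ring.

Which bonds are new and which are gone? H8-C10 forms and H8-C8 breaks, as H8 passes from C8 to C10. C8-C2 rises to a double bond. C4-N3 rises to a double bond. C2-C4 drops to a single bond.

The comparison is of electronic energies in the gas phase; one set of geometries, optimised at B3LYP-D3(BJ)/def2-SVP, serves both levels; reaction energies are differences between the reactant and the product, each at its lowest located minimum.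

This step's reaction energy is -21.5 kcal/mol at B3LYP-D3(BJ)/def2-SVP and -22.9 kcal/mol at B3LYP-D3(BJ)/def2-TZVP, a shift of -1.4 kcal/mol.

Within the class, over 99 counted steps, the same change of level shifts the reaction energy by -1.4 kcal/mol in the median, by -1.9 kcal/mol to -0.7 kcal/mol in eight of ten; this step, one of those counted, lies inside that span.

Given a further step of the class, the estimate of the reaction energy at B3LYP-D3(BJ)/def2-TZVP is the value at B3LYP-D3(BJ)/def2-SVP less 1.4 kcal/mol, usually to within 0.7 kcal/mol (how far that span reaches from its median); what the margin covers is the shift's spread among the counted steps, not the error of either level.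

Worked on this step, -21.5 kcal/mol less 1.4 kcal/mol makes -22.9 kcal/mol: the value at B3LYP-D3(BJ)/def2-TZVP, to the tenth; without the median shift the two values lie 1.4 kcal/mol apart.

How often such an estimate holds was counted on some computed cases of the class; for further cases it may hold less often.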